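`O=[C:8]1[CH2:4][C@@H:1](c2cccc(F)c2)[CH2:7]1`

The reacting atoms carry two groups. C8 is a carbonyl carbon, doubly bonded to oxygen, and C1 bears one hydrogen and a phenyl ring with fluorine meta to the point of attachment. C4 and C7 are plain methylene carbons, and each of them is bonded to both C8 and C1. These four carbons make up a four-membered ring. The reaction as drawn is `O=[C:8]1[CH2:4][C@@H:1](c2cccc(F)c2)[CH2:7]1>>O=[C:8]=[CH2:4].Fc1cccc([CH:1]=[CH2:7])c1`. As drawn, from left to right, this step is a [2+2] cycloreversion of a cyclobutanone to a ketene and an alkene.

All the substitution of the ring lies on C8 and C1: C4 and C7 bear two hydrogens each and nothing else. The fluorine and the six carbons of the phenyl ring stand outside the bonds that change. No hydrogen moves from one carbon to another in this step.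

Two bonds break, and they share no atom. C4-C1 breaks. C7-C8 breaks, on the opposite edge of the ring. The two ring bonds left over are C4-C8 and C1-C7, so the four ring carbons part into two pairs, and one molecule gives two.

C4-C8 rises to a double bond. C8 now bears two double bonds, one to oxygen and one to C4, and C4 bears its two hydrogens: this is the ketene `C=C=O`. C1-C7 rises to a double bond. C1 bears its hydrogen and the fluorinated phenyl ring, and C7 is a methylene end: this is the alkene `C=Cc1cccc(F)c1`, with the phenyl ring attached directly to its double bond.

B3LYP-D3(BJ)/def2-SVP, gas phase, for energies, geometries and harmonic frequencies alike; in this class one molecule passes through the saddle point, and both barriers count from the reactant at its lowest located minimum. The energy that vibrations keep at absolute zero, the zero-point energy, differs between starting point and saddle point: that difference is added. This reaction's barrier: 40.6 kcal/mol in electronic energy, 38.6 kcal/mol with zero-point energy; the correction is -2.0 kcal/mol. In the 44 reactions counted for this class the median correction is -2.2 kcal/mol, four in five from -2.6 kcal/mol to -2.0 kcal/mol. What to try on a further reaction of the class: take off 2.2 kcal/mol, allow a margin of 0.4 kcal/mol; at least four cases in five stayed inside that. For this reaction the median correction gives 38.4 kcal/mol, the computed barrier 38.6 kcal/mol: a gap of 0.2 kcal/mol, inside the margin.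

How often such an estimate holds was counted on some computed cases of the class; for further cases it may hold less often.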